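Start with the frontier orbitals of the two molecules in `CC[C:3]#[N+:5][CH2-:7].CCN(C)[C:2]#[N:9]>>CCN(C)[C:2]1=[N:9][CH2:7][N:5]=[C:3]1CC`. Here partner A is `[CH2-:7][N+:5]#[C:3]CC`, which bears C3, N5 and C7, and partner B is `CCN(C)[C:2]#[N:9]`, which bears C2 and N9. Partner A has the HOMO of partner A at -5.3 eV at B3LYP-D3(BJ)/def2-SVP and the LUMO of partner A at -0.1 eV at B3LYP-D3(BJ)/def2-SVP. Partner B has the HOMO of partner B at -6.6 eV at B3LYP-D3(BJ)/def2-SVP and the LUMO of partner B at 1.0 eV at B3LYP-D3(BJ)/def2-SVP. Matching the occupied orbital of one partner with the empty orbital of the other gives two pairings: a gap of 6.3 eV from the HOMO of partner A to the LUMO of partner B at B3LYP-D3(BJ)/def2-SVP and a gap of 6.5 eV from the HOMO of partner B to the LUMO of partner A at B3LYP-D3(BJ)/def2-SVP.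

As drawn, from left to right, this step is a 1,3-dipolar cycloaddition of a nitrile ylide to a nitrile.

Now read the drawing. Two bonds form, C3-C2 and C7-N9. The product is a five-membered ring. The bond C2-N9, drawn triple in partner B, is drawn double in the product, and so is C3-N5, drawn triple in partner A. Which groups sit on the reacting atoms? C3 carries an ethyl group, C7 is a methylene end, and C2 carries a nitrogen with an ethyl group and a methyl group. That leaves several open questions for the calculation: which partner gives up charge, how far each new bond has come at the saddle point, and what the climb costs.

Bond orders are Wiberg bond orders in the IAO basis and charges are IAO charges, at B3LYP-D3(BJ)/def2-SVP. Which way does charge move as the partners meet? In the calculation, partner A has given up 0.16 e of charge at the transition state, and partner B has taken up 0.16 e of charge at the transition state.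

How long are the new bonds at the saddle point? The optimised structure has C3-C2 at 2.38 Å and C7-N9 at 2.35 Å at the transition state. How far has each one come? C3-C2 stands at 23% of its change in bond order, and C7-N9 stands at 20% of its change in bond order. C3-C2 and C7-N9 are about equally far along at the transition state. The old bonds matter as well: the computed structure has a bond order of 2.48 for C2-N9 at the transition state and a bond order of 1.55 for C7-N5. Where does this point lie between the two ends? This is an early transition state.

Now the energies. Barriers are counted from the separated molecules; unless something else is named they are given in enthalpy, in the gas phase, at ωB97M-V/def2-TZVP//B3LYP-D3(BJ)/def2-SVP. What does it cost to bend the two partners into shape, and what comes back once they interact? The 10.0 kcal/mol of electronic energy to distort partner A, the 10.1 kcal/mol of electronic energy to distort partner B and the electronic interaction energy of -14.5 kcal/mol between them add up to the barrier of 5.6 kcal/mol in electronic energy above the separated molecules at B3LYP-D3(BJ)/def2-SVP in the gas phase. The figure to work with for the climb is a barrier of 8.3 kcal/mol in enthalpy above the separated molecules at ωB97M-V/def2-TZVP//B3LYP-D3(BJ)/def2-SVP in the gas phase. And where does the step end? The calculation arrives at a reaction energy in enthalpy between the separate, relaxed molecules of the two sides at ωB97M-V/def2-TZVP//B3LYP-D3(BJ)/def2-SVP in the gas phase that comes to -68.5 kcal/mol.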